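`CC[C:4]#[C:5][CH2:7][O:3][S@@:8](=O)CC`

The bond to make is C4-S8 and the bond to break is C7-O3, in `CC[C:4]#[C:5][CH2:7][O:3][S@@:8](=O)CC>>CC[C:4](=[C:5]=[CH2:7])[S@:8](=O)(CC)=[O:3]`. As drawn, from left to right, this step is a [2,3] rearrangement of a propargyl sulfinate to an allenyl sulfone.

Start with what the drawing tells us. On the left, C4 carries an ethyl group and is triply bonded to C5. C5 is joined to the methylene carbon C7, C7 is joined to O3, and O3 is joined to S8. S8 also holds a second oxygen and an ethyl group of its own. On the right, S8 is bonded to C4 and holds both oxygens, and C7 is a methylene end. O3 stays on S8 on both sides of the arrow. The drawing also rewrites C4-C5, triple on the left and double on the right, and both C5-C7 and O3-S8, each single on the left and double on the right.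

That leaves plain questions. How long are the two key bonds at the saddle point? Where does that point lie between reactant and product? Which atoms take up the charge? How high is the climb, and where does the step end?

At the transition state the reacting atoms form a ring of five atoms: C4, C5, C7, O3 and S8. The optimised structure, with a single imaginary frequency of 357i cm-1, has 2.34 Å for C4-S8 and 1.94 Å for C7-O3 at the transition state. For scale, the two ends of the path give C7-O3 at 1.43 Å at the reactant end of the path and C4-S8 at 1.82 Å at the product end of the path.

Lengths alone make a poor gauge of progress, so bond orders come next. For these numbers, by bond order is meant the Wiberg bond order in the IAO basis, by charge the IAO charge, at B3LYP-D3(BJ)/def2-SVP. The saddle point has a C4-S8 bond order of 0.29 at the transition state and a C7-O3 bond order of 0.43. C4-S8 has made 40% of its change in bond order, and C7-O3 has made 55% of its change in bond order. The two forming and breaking bonds have made 48% of their change in bond order on average, with a synchronicity of 0.85 at the transition state. This is a central transition state, and along the path the bonds change in one stage. Along the carbon chain, the same structure has a C4-C5 bond order of 2.29 at the transition state and a C5-C7 bond order of 1.43.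

What moves as the molecule crosses the saddle point? Of the stretching of the two forming and breaking bonds in the imaginary mode, C7-O3 makes up 79%.

Now the charge. The oxygen shows -0.57 e on O3 at the reactant end of the path against -0.73 e on O3 at the transition state. The sulfur shows 1.22 e on S8 at the reactant end of the path against 1.47 e on S8 at the transition state.

Next comes the cost of the step. The level is ωB97M-V/def2-TZVP//B3LYP-D3(BJ)/def2-SVP in the gas phase and the energies are given in electronic energy with zero-point energy, unless something else is named; a barrier is counted from the reactant at its lowest located minimum. The calculation gives a barrier of 32.8 kcal/mol at ωB97M-V/def2-TZVP//B3LYP-D3(BJ)/def2-SVP in the gas phase, in electronic energy with zero-point energy, above the reactant at its lowest located minimum.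

Does a solvent change the climb? At B3LYP-D3(BJ)/def2-SVP, in electronic energy, a conductor-like polarizable continuum model of acetonitrile in place of the gas phase lowers the barrier, counted from the reactant at its lowest located minimum, by 2.1 kcal/mol. At B3LYP-D3(BJ)/def2-SVP, in electronic energy, a conductor-like polarizable continuum model of toluene in place of the gas phase lowers the barrier, counted from the reactant at its lowest located minimum, by 1.1 kcal/mol.

Where does the step end? It closes with a reaction energy of -11.4 kcal/mol at ωB97M-V/def2-TZVP//B3LYP-D3(BJ)/def2-SVP in the gas phase, in electronic energy with zero-point energy, between the reactant and the product, each at its lowest located minimum.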